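`O=C[C:7]([O:8][CH2:1][C:4]#[CH:6])=[CH2:3]`

The ring of six reacting atoms runs C3, C7, O8, C1, C4, C6 in this step: `O=C[C:7]([O:8][CH2:1][C:4]#[CH:6])=[CH2:3]>>O=C[C:7](=[O:8])[CH2:3][CH:6]=[C:4]=[CH2:1]`. The step drawn here, read from left to right, is a propargyl Claisen-type [3,3]-sigmatropic rearrangement to an allene. On the left stands a vinyl propargyl ether: O8 links C7, the inner carbon of a carbon-carbon double bond with the methylene C3 at its outer end, to the propargyl methylene C1, and C1 is attached to the alkyne C4 and C6. A formyl group sits on C7, and C6 is the terminal alkyne carbon, carrying one hydrogen. On the right stands a ketoaldehyde: C7 is a ketone carbon beside the formyl group, and the methylene C3 links it to the allene C6, C4, C1, which ends in the methylene C1. The new bond is C3-C6, joining the methylene end of the double bond to the terminal alkyne carbon. The bond that is gone is O8-C1, between the ether oxygen and the propargyl methylene. C7-O8 rises to a double bond and C3-C7 drops to a single bond. C1-C4 rises to a double bond, and C4-C6 drops to a double bond. Everything here is at B3LYP-D3(BJ)/def2-SVP in the gas phase, the geometries and harmonic frequencies too; throughout this class one molecule becomes another; each reaction energy is the difference between the reactant and the product, each at its lowest located minimum: what the product side has, less what the reactant side has. The correction of this step is -0.8 kcal/mol: its reaction energy is -21.8 kcal/mol in electronic energy and -22.6 kcal/mol with zero-point energy. Every vibration keeps some energy even at absolute zero, its zero-point energy; as many molecules leave as entered, and what changes is how stiff the vibrations are. Leaving the class aside and counting all 14,077 computed steps in which one molecule becomes another, none larger than 26 non-hydrogen atoms, the corrections have their median at 0.0 kcal/mol; -0.9 kcal/mol to +1.8 kcal/mol holds four in five; without a class to go by, the estimate is the electronic reaction energy itself, give or take 1.8 kcal/mol. Within the class, over 197 counted steps, the correction has its median at -0.9 kcal/mol; -1.2 kcal/mol to -0.3 kcal/mol holds four of five; this step's own correction lies inside that range. On a further step of the class the estimate of the reaction energy with zero-point energy is its electronic reaction energy less 0.9 kcal/mol, give or take 0.6 kcal/mol, as far as that range reaches from the median; such a margin covers the correction alone and says nothing of how accurate either reaction energy is. This step by the coarser rule: -21.8 kcal/mol unchanged, against -22.6 kcal/mol from the calculation, a gap of 0.8 kcal/mol, inside that rule's margin of 1.8 kcal/mol. The class's rule on this step: -21.8 kcal/mol less 0.9 kcal/mol gives -22.7 kcal/mol, 0.1 kcal/mol from the computed -22.6 kcal/mol, inside the class's margin of 0.6 kcal/mol; the nearer estimate is the class's.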